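`CC(C)[C:7]1=[CH:1][C:6](=O)[C@@H:4]1Cl`

The isopropyl group sits on C7, one end of the ring double bond, and the chlorine sits on C4, the saturated ring carbon next to it, which also bears one hydrogen. C4 is the one stereocentre in the reactant. Its other ring neighbour is C6, the ketone carbon. C1, the other end of the double bond, bears one hydrogen and links C7 to C6. The reactant, `CC(C)C1=CC(=O)[C@@H]1Cl`, is a four-membered carbon ring with a ketone and a double bond in it, and with its atoms numbered it reads `CC(C)[C:7]1=[CH:1][C:6](=O)[C@@H:4]1Cl`.

The whole change, written on one line with the same numbers, is `CC(C)[C:7]1=[CH:1][C:6](=O)[C@@H:4]1Cl>>CC(C)/[C:7]([CH:1]=[C:6]=O)=[CH:4]\Cl`. One ring bond goes: C6-C4 breaks, and the ring opens there. No bond forms between atoms that were apart in the reactant, and the three other bonds change order. C6-C1 rises to a double bond. C7-C4 rises to a double bond. C1-C7 drops to a single bond. Reactant and product are isomers: no atom enters or leaves.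

The product, `CC(C)/C(C=C=O)=C\Cl`, numbered `CC(C)/[C:7]([CH:1]=[C:6]=O)=[CH:4]\Cl`, is an open-chain ketene. The four former ring carbons now run in a line: C6, C1, C7, C4. C6 stands at one end of that line with its oxygen, as the ketene carbon, and C1 keeps its hydrogen. The isopropyl group stays on C7, now a branching alkene carbon. The chlorine and the hydrogen stay on C4, at the other end of the line, and the stereocentre is gone. In the alkene of the product, as drawn, the chlorine on C4 is cis to the isopropyl group on C7 and trans to the arm through C1.

As drawn, this reaction is an electrocyclic ring opening of a cyclobutenone to a vinylketene; a card of that class is counted over 42 such reactions that we have computed ourselves, each with a path that joins its two ends; all of them are computed here along the path that forms the new stereogenic double bond in the (E) form, and have an alkyl group as their varied group. The level is ωB97M-V/def2-TZVP//B3LYP-D3(BJ)/def2-SVP in the gas phase, the energies are electronic, and a barrier counts from the minimum at the reactant end of the path. The card's median barrier is 29.1 kcal/mol, and eight of ten of its barriers lie between 25.0 kcal/mol and 33.3 kcal/mol. How far such an estimate carries, the members show: left out in turn and given the median of the others, they are missed by 2.5 kcal/mol on the mean; for 48% of them the estimate lies within two kcal/mol. The card's estimate for this reaction, made without it, comes to 29.1 kcal/mol. The calculation gives a barrier of 25.3 kcal/mol. That lies inside the span of the card's middle eight tenths. The estimate missed by 3.8 kcal/mol, too high; that is larger than the card's mean error of 2.5 kcal/mol. At the saddle point, C6-C4 measures 2.09 Å to 2.19 Å in eight of ten of the card's reactions, 2.12 Å by the card's estimate and 2.10 Å in the calculation. As judged by how far its bonds have changed, the saddle point is central.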